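Here is the step, from a gold alkyne complex to a vinyl gold oxazolinium: `[Au+:6]<-1(<-[C]2N(C=CN2c2c(cc(C)cc2C)C)c2c(cc(C)cc2C)C)<-[CH:2]#[C:7]1C[NH:4][C:1](C1(Sc2c3c(nccc3)cc[n:3]2)CCC1)=[O:5]>>[Au:6](<-[C]1N(C=CN1c1c(C)cc(cc1C)C)c1c(C)cc(C)cc1C)/[CH:2]=[C:7]1\C[NH+:4]=[C:1]([O:5]1)C1(CCC1)Sc1[n:3]ccc2c1cccn2`. Start at the naphthyridine, where the ring nitrogen N3 sits beside the carbon carrying sulfur. That sulfur leads to a cyclobutane carbon, which also carries the amide carbon C1 with its oxygen O5. The amide nitrogen holds H4 and a methylene, the methylene leads to C7, and C7 is triple-bonded to C2, the alkyne end with its hydrogen. Together, C2 and C7 hold Au6 side-on. In the starting complex Au6 holds a dimesityl imidazolylidene carbene. The origin of both energies and geometries is OrbMol v2 (a neural network potential). The complex holds one positive charge overall, and no counterion was included. What happens here is the closure of a five-membered ring by an amide oxygen on a gold-bound alkyne. As the drawing has it, C7-O5 forms, and Au6-C7 breaks. In the end form, Au6 is bonded to C2 and the carbene, C2 is double-bonded to C7, C1-N4 has become a double bond, and O5-C1 has dropped to a single bond. C7 is now a ring atom alongside O5, C1, the nitrogen bearing H4 and the methylene.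

The drawing leaves some things open. How far has O5 come at the transition state? Does the gold stay on the alkyne end as it leaves C7? What do the alkyne and the amide carbonyl look like along the way? Does H4 stay by N3? At the saddle point C7-O5 is 2.08 Å, at the end 1.47 Å. Au6-C7 is 2.26 Å at the start, 2.63 Å at the transition state and 2.91 Å at the end, and Au6-C2 goes from 2.20 Å at the start to 2.10 Å in the transition structure and to 2.04 Å at the end. At the start C2-C7 is 1.22 Å, at the saddle point 1.25 Å, at the end 1.31 Å. O5-C1 is 1.22 Å at the start, 1.24 Å at the saddle point and 1.29 Å at the end. The angle Au6-C2-C7 runs from 77° at the start to 100° at the transition state and to 119° at the end. At the start H4···N3 is 1.9 Å, at the saddle point 1.9 Å, at the end 1.8 Å.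

OrbMol v2 approximates ωB97M-V/def2-TZVPD, and a small network taught at this level on like steps corrected its electronic energies. How far does the path climb, and where does it finish? Barriers count from the starting minimum, as gas-phase electronic energy. The path passes through a saddle point 9.2 kcal/mol above the start. The path started from a single starting conformer. Counted from the start, the final form is 6.8 kcal/mol lower. The end form then sits behind a barrier of 16.0 kcal/mol for the way back. Only this one step of the cycle was calculated.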